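I start with the drawing: `N#Cc1cccc(-c2ccc(-[c:7]3[n:8][s:2][c:1](=O)[o:9]3)cc2)c1>>N#Cc1cccc(-c2ccc([C:7]#[N+:8][S-:2])cc2)c1.O=[C:1]=[O:9]`. The heterocycle on the left has five ring atoms. C7 carries a phenyl ring, and that ring carries, in the para position, a second phenyl ring. The cyano group stands meta on this outer ring, and it is drawn alike on both sides of the arrow. C7 has N8 and O9 as its ring neighbours. C1 has S2 and O9 as its ring neighbours, and it also carries the carbonyl oxygen.

Two bonds must break, C7-O9 and S2-C1. That opens the ring at two places. C1 keeps both of its oxygens, and C1-O9 gains double-bond character. On the right, C7 is joined to N8 by a triple bond. N8 bears a formal positive charge, and S2, at the end of the chain, bears a formal negative one.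

The step drawn here, read from left to right, is a loss of carbon dioxide from a 1,3,4-oxathiazol-2-one to a nitrile sulfide.

How high is the saddle point? From where do I count it? How does the number respond to the level and to the medium? One molecule stands on the left of the arrow, so the count needs one reactant only.

I fix my terms now: energies are given in electronic energy at ωB97M-V/def2-TZVP//B3LYP-D3(BJ)/def2-SVP in the gas phase, unless something else is named, and a barrier is counted from the reactant at its lowest located minimum. The climb to the saddle point comes out as a barrier of 41.9 kcal/mol in electronic energy above the reactant at its lowest located minimum at ωB97M-V/def2-TZVP//B3LYP-D3(BJ)/def2-SVP in the gas phase.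

Now the starting point. The path has a minimum of its own at the reactant end, and I count from there as well. That count comes to a barrier of 41.9 kcal/mol in electronic energy above the minimum at the reactant end of the path at ωB97M-V/def2-TZVP//B3LYP-D3(BJ)/def2-SVP in the gas phase.

Next I hold the structures fixed and change the method. On the geometries optimised at B3LYP-D3(BJ)/def2-SVP, the saddle point's and those of the minima on both sides, the barrier in electronic energy above the reactant at its lowest located minimum in the gas phase comes to 34.1 kcal/mol at B3LYP-D3(BJ)/def2-SVP, 33.5 kcal/mol at B3LYP-D3(BJ)/def2-TZVP, 41.7 kcal/mol at M06-2X/6-31G(d), 40.9 kcal/mol at ωB97X-D/def2-SVP and 41.9 kcal/mol at ωB97M-V/def2-TZVP.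

I take the shifts one at a time. Set against B3LYP-D3(BJ)/def2-SVP, B3LYP-D3(BJ)/def2-TZVP//B3LYP-D3(BJ)/def2-SVP moves the barrier, counted from the reactant at its lowest located minimum, by 0.6 kcal/mol, which counts as about the same, both in electronic energy in the gas phase. Next, set against B3LYP-D3(BJ)/def2-SVP, M06-2X/6-31G(d)//B3LYP-D3(BJ)/def2-SVP raises the barrier, counted from the reactant at its lowest located minimum, by 7.6 kcal/mol, both in electronic energy in the gas phase. Third, set against B3LYP-D3(BJ)/def2-SVP, ωB97X-D/def2-SVP//B3LYP-D3(BJ)/def2-SVP raises the barrier, counted from the reactant at its lowest located minimum, by 6.8 kcal/mol, both in electronic energy in the gas phase.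

The medium comes last, and I take three settings in turn. Going from the gas phase to a conductor-like polarizable continuum model of toluene at B3LYP-D3(BJ)/def2-SVP, in electronic energy, moves the barrier, counted from the reactant at its lowest located minimum, by 0.6 kcal/mol, which counts as about the same. Next, going from the gas phase to a conductor-like polarizable continuum model of acetonitrile at B3LYP-D3(BJ)/def2-SVP, in electronic energy, lowers the barrier, counted from the reactant at its lowest located minimum, by 1.4 kcal/mol. Third, going from the gas phase to the SMD (solvation model based on density) continuum model of acetonitrile at B3LYP-D3(BJ)/def2-SVP, in electronic energy, lowers the barrier, counted from the reactant at its lowest located minimum, by 1.8 kcal/mol.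

Where does the step lead? It ends at the two products on the right of the arrow, the open chain with its terminal sulfur and carbon dioxide.

The calculation gives a reaction energy of 17.7 kcal/mol in electronic energy between the minima at the two ends of the path at ωB97M-V/def2-TZVP//B3LYP-D3(BJ)/def2-SVP in the gas phase.

The path also shows a reaction energy of 8.6 kcal/mol in electronic energy between the minima at the two ends of the path at B3LYP-D3(BJ)/def2-SVP in the gas phase.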